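The forecaster had no number of the calculation in front of it. It could see the structures, the level, the medium and the bonds that change, in this reaction: `C[C:2]1=[N+:9]([O-:5])CCC1.C/[CH:8]=[CH:6]\[N+](=O)[O-]>>C[C@:2]12CCC[N:9]1[O:5][C@@H:6]([N+](=O)[O-])[C@H:8]2C`. As drawn, from left to right, this step is a 1,3-dipolar cycloaddition of a nitrone to an alkene. Partner A is `C[C:2]1=[N+:9]([O-:5])CCC1`, which bears C2, O5 and N9, and partner B is `C/[CH:8]=[CH:6]\[N+](=O)[O-]`, which bears C6 and C8.

What can anyone read off the drawing? C2 carries a methyl group and is double-bonded to N9 in a five-membered ring. C8 carries a methyl group, and C6 carries the nitro group. Two new bonds must form, C2-C8 and O5-C6, and the product holds a new five-membered ring of C2, C8, C6, O5 and N9. C2-N9 and C8-C6 each drops to a single bond.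

Everything beyond that had to be reasoned. The forecaster reasoned that the nitro group on C6 would make C8 the electrophilic site for the nitrone carbon C2. It expected C2-C8 to be the leading bond at the transition state. The forecaster argued that the methyl groups on C2 and C8 should keep that bond from getting very short. O5 was thought to lag in its reach for C6. The forecaster judged that the two substituted centres should raise the barrier somewhat, and it guessed a figure above the complex of the two partners. It expected a central transition state, neither very early nor very late.

Is there a saddle point to measure at all? The calculation locates one with a single imaginary frequency of 426i cm-1. How long is the carbon end there? Its geometry has a C2-C8 distance of 2.04 Å at the transition state. The forecast of 2.20 Å for C2-C8 turned out 0.16 Å too long. What does the finished bond measure, for scale? The product has a C2-C8 distance of 1.57 Å at the product end of the path.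

The oxygen end needs the same two figures. The saddle point has an O5-C6 distance of 2.03 Å at the transition state. The forecast of 2.45 Å for O5-C6 turned out 0.42 Å too long. The product has an O5-C6 distance of 1.37 Å at the product end of the path.

A distance leaves open how far a bond has come, and that calls for a second measure. The charges are IAO charges and the bond orders are of Wiberg's kind, in the IAO basis, at B3LYP-D3(BJ)/def2-SVP. The optimised structure has a bond order of 0.51 for C2-C8 at the transition state, beside a bond order of 0.38 for O5-C6. Among the bonds already present it has a bond order of 1.21 for C2-N9, a bond order of 1.34 for C8-C6 and a bond order of 1.26 for N9-O5. C2-C8 has covered 54% of the way to its product bond order, and O5-C6 has covered 35% of the way to its product bond order. On average the two forming bonds stand at 45% of their change in bond order. The blind forecast that the transition state would be central holds: this is a central transition state.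

Does the path pass through any intermediate stage? Along the path the bonds change in one stage, with a synchronicity of 0.79 at the transition state. What happens to the charge at the oxygen end? The path takes O5 with a charge of -0.54 e at the reactant end of the path to O5 with a charge of -0.36 e at the transition state. Its new partner goes from C6 with a charge of -0.12 e at the reactant end of the path to C6 with a charge of -0.05 e at the transition state.

Energies remain, and they need a stated setting. The setting, unless another is named: electronic energy, ωB97M-V/def2-TZVP//B3LYP-D3(BJ)/def2-SVP, the gas phase, with a barrier measured from the complex of the two partners. What does it cost to bend the two molecules into the shape of the saddle point? The electronic distortion energy of partner A at B3LYP-D3(BJ)/def2-SVP in the gas phase, 21.5 kcal/mol, is larger than that of partner B, 17.4 kcal/mol. Against that cost stands an electronic interaction energy of -32.0 kcal/mol between the two distorted partners at the transition state at B3LYP-D3(BJ)/def2-SVP in the gas phase. Which pair of frontier orbitals stands closer? The gap from the HOMO of partner A to the LUMO of partner B at B3LYP-D3(BJ)/def2-SVP, 3.0 eV, is smaller than the gap from the HOMO of partner B to the LUMO of partner A at B3LYP-D3(BJ)/def2-SVP, 7.7 eV.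

What does the step yield from end to end? The calculation has a -20.7 kcal/mol reaction energy between the minima at the two ends of the path, in electronic energy at ωB97M-V/def2-TZVP//B3LYP-D3(BJ)/def2-SVP in the gas phase. How high is the pass itself? Counted one way there is a barrier of 7.0 kcal/mol above the separated molecules, in electronic energy at B3LYP-D3(BJ)/def2-SVP in the gas phase. Counted from the complex there is a barrier of 23.3 kcal/mol above the complex of the two partners, in electronic energy at ωB97M-V/def2-TZVP//B3LYP-D3(BJ)/def2-SVP in the gas phase. The blind forecast of 14.0 kcal/mol for the barrier in electronic energy above the complex of the two partners at ωB97M-V/def2-TZVP//B3LYP-D3(BJ)/def2-SVP in the gas phase turned out 9.3 kcal/mol too low.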